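`[Rh+2:3]<-1<-2<-3<-4(<-[n:4]5c6c(c(SC)nn6-c6c(cc(Cl)cc6Cl)Cl)c(=O)[nH]c5-c5occ[cH:6]5)(<-[cH]5[cH-]4[cH]1[cH]2[cH]35)[O:2]C(C)=[O:1]`

Much stays fixed across this step: Rh3 keeps its carbon ring, N4 of the pyrimidinone and O2 of the acetyl unit stay on the metal, and the fused pyrazole, its methylthio group and the trichlorophenyl ring remain untouched.

`[Rh+2:3]<-1<-2<-3<-4(<-[n:4]5c6c(c(SC)nn6-c6c(cc(Cl)cc6Cl)Cl)c(=O)[nH]c5-c5occ[cH:6]5)(<-[cH]5[cH-]4[cH]1[cH]2[cH]35)[O:2]C(C)=[O:1]>>[Rh+2:3]1<-2<-3<-4<-5(<-[n:4]6c7c(c(=O)[nH]c6-c6[c:6]1cco6)c(SC)nn7-c1c(Cl)cc(Cl)cc1Cl)(<-[O:2]=C(C)[OH:1])<-[cH]1[cH]2[cH-]3[cH]5[cH]14`

The step is a carbon-hydrogen cleavage at rhodium in which a bound carboxylate takes the hydrogen. As drawn, Rh3-C6 and H6-O1 form, and C6-H6 breaks. The source of coordinates and energies is a neural network potential named OrbMol v2. The ligands of Rh3 at the start include cyclopentadienyl and acetate, and the pyrimidinone completes the set through N4. C6 is the furan carbon next to the carbon that carries the pyrimidinone. At the start C6 touches Rh3, though no bond is drawn. The end form is a metallacycle fused to the furan, with acetic acid held through its carbonyl oxygen O2. The whole holds one positive charge, with no counterion.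

The forecaster worked from the drawing, the kind of step and a note on the starting form, and had no number. It took the metal for a fairly electrophilic half-sandwich, less crowded than a permethylated relative, with N4 holding it in place and O1 free to reach H6. The contact already in place, it reasoned, had paid for much of opening a site and bringing the carbon in, which argued for a cheaper climb from this minimum. It pictured a concerted proton transfer through a ring, with an electron-rich furan carbon that gave well to the metal and a hydrogen made acidic by the heteroaromatic ring and its electron-poor neighbour. Against that it set the strain of fusing the new metallacycle to the furan, which splayed the outer angles, and it settled on a moderate barrier rather than a tiny one. The strong metal-carbon bond gained seemed offset by the lost attraction between metal and carboxylate and by poorer charge separation in the gas phase, and it called the step about thermoneutral, tilted slightly uphill. At the transition state it placed the bond from Rh3 to C6 almost formed and C6-H6 well stretched, with the hydrogen roughly midway to O1 but still nearer carbon.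

OrbMol v2 was fitted to ωB97M-V/def2-TZVPD, and a small network taught at this level on like steps corrected its electronic energies. Zero-point energy is not part of the electronic energies, and a hydrogen moves in this step. Barriers count from the starting form, in gas-phase electronic energy. The step faces a 9.4 kcal/mol barrier. The barrier belongs to a single starting conformer. For the barrier the guess came to 11.0 kcal/mol, 1.6 kcal/mol too high. The barrier starts from the form with one free carboxylate arm, not from the chelate. The second minimum sits 11.5 kcal/mol below the first. The guess for end minus start, 1.0 kcal/mol, proved 12.5 kcal/mol too high.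

Turning to the geometry, Rh3-C6 is 2.54 Å at the outset, 2.24 Å at the top and 2.02 Å at the finish. The guess for Rh3-C6 in the transition state, 2.19 Å, turned out 0.05 Å too short. C6-H6 is 1.08 Å at the outset and 1.27 Å at the top. For C6-H6 at the transition state the guess came to 1.35 Å, 0.08 Å too long. At the top H6-O1 is 1.36 Å, at the finish 0.98 Å, and at the top the angle C6-H6-O1 comes to 170°. Rh3-O2 passes from 2.02 Å at the outset to 2.07 Å at the top and to 2.14 Å at the finish. At the top the angle N4-Rh3-C6 is 80°, at the finish 79°, and the angle O2-Rh3-C6 is 97° at the top.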